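A: The structures: `[N:6]1(C[C@@H](C(NO)=O)N(S(c2ccc(OCC#CC)cc2)(=O)=O)CCC1)CCC[CH2:1][Br:4]>>CC#CCOc1ccc(cc1)S(N1[C@@H](C[N+:6]2(CCC1)CCC[CH2:1]2)C(NO)=O)(=O)=O.[Br-:4]`. The forecaster thought that a neutral molecule would become a separated cation and anion here, and that this separation of charge should be costly in the gas phase.

B: Read the drawing for me.

A: In kind, the step is a displacement of bromide by an amine of the same chain, which closes a ring. N6 stands in a seven-membered ring and carries a chain of four carbons, whose terminal carbon C1 bears Br4. N6-C1 forms and C1-Br4 breaks. The product has a new five-membered ring and a formal positive charge on N6, beside a bromide anion.

B: What would pull the barrier down?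

A: The forecaster reasoned that bromide should be a good leaving group with a weak carbon-halogen bond. It reasoned that closing a five-membered ring should cost little. It expected the tether to let the nitrogen lone pair reach C1 from behind, though the attack angle would have to bend somewhat from linear.

B: And the nucleophile?

A: The forecaster judged N6 to be a fairly nucleophilic amine. It assumed that the sulfonamide and hydroxamic acid groups were remote enough to reduce its basicity only slightly.

B: What shape of transition state did it imagine?

A: The forecaster reasoned that costly charge separation in the gas phase should make the transition state late. It expected a heavily stretched C1-Br4 and a fairly advanced N6-C1, which should remain well longer than the final bond.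

B: Now the calculation. How do the two sides compare in energy?

A: Behind the geometries and energies stands a neural network potential, OrbMol v2. Energies are gas-phase electronic energy, counted from the path's first minimum. The step comes with a reaction energy that comes to 0.9 kcal/mol between the minima at either end, where the products remain together as an ion pair.

B: How high is the climb?

A: In the calculation, the step faces a 29.4 kcal/mol barrier. The blind forecast of 23.0 kcal/mol for the barrier lay 6.4 kcal/mol too low. The path began from a single starting conformer.

B: How far have the two bonds changed at the transition state?

A: GFN2-xTB supplied the Wiberg bond orders. The computed structure carries an N6-C1 bond order of 0.37 in the transition state and a C1-Br4 bond order of 0.52.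

B: And the lengths, beginning with the bromide side?

A: The optimised structures show C1-Br4 of length 1.95 Å at the start of the path and C1-Br4 at 2.53 Å at the saddle point. The forecast of 2.50 Å for C1-Br4 ended up 0.03 Å too short.

B: The nitrogen side?

A: The optimised geometries give N6-C1 measuring 1.51 Å at the path's product end and N6-C1 at 1.99 Å at the transition state. The forecast of 2.05 Å for N6-C1 was 0.06 Å too long. The potential stands in for ωB97M-V in def2-TZVPD. The reaction energy is uphill only because nothing solvates the ions in the gas phase: in a polar solvent such a ring closure runs downhill, to the ammonium salt.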